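`CCO/[C:7]([C:2](CC)=[O:5])=[C:6](\C)[O:4][C:1](C)=O>>CCO/[C:7](=[C:2](\CC)[O:5][C:1](C)=O)[C:6](C)=[O:4]`

`CC[C:2](=[O:5])/[C:7](C(F)(F)F)=[C:6](/C)[O:4][C:1](C)=O>>CC/[C:2]([O:5][C:1](C)=O)=[C:7](\C(F)(F)F)[C:6](C)=[O:4]`

The two reactions drawn here belong to one class: read from left to right, each is a 1,5-shift of an acyl group between the two oxygens of an enol ester of a 1,3-dicarbonyl compound.

One group differs between the ethoxy member and the trifluoromethyl member: the group on C7. In the ethoxy member, C7 carries an ethoxy group, attached through its oxygen. In the trifluoromethyl member, it carries a trifluoromethyl group, attached through its carbon. Everything else in the two reactants is the same. C7 is bonded to C2, the carbonyl carbon of an ethyl ketone whose oxygen is O5. C7 is also double-bonded to C6, which carries a methyl group and O4. O4 bears an acetyl group, and C1 is the carbonyl carbon of that acetyl group.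

In both reactions the acetyl group changes oxygen: O5-C1 forms and O4-C1 breaks. C1 keeps its methyl group and its own carbonyl oxygen. In the chain between the two oxygens, C2-C7 rises to a double bond and C7-C6 drops to a single bond. C6-O4 rises to a double bond and O5-C2 drops to a single bond.

The varied group stays on C7 throughout. C7 forms and breaks no bond as drawn, and it is bonded directly to C2 and C6, the carbons that hold O5 and O4.

Each product is again an enol ester. C2 now carries the ethyl group and the acetylated O5 and is double-bonded to C7, while C6 and O4 form the carbonyl of a methyl ketone attached to C7.

Either member's barrier starts from the reactant at its lowest located minimum; the kind of energy and the medium stay the same throughout: electronic energy, in the gas phase; a gap is called only where it is larger than 1.0 kcal/mol; the energies at both levels rest on the geometries optimised at B3LYP-D3(BJ)/def2-SVP.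

At B3LYP-D3(BJ)/def2-SVP, the ethoxy member has a barrier of 14.0 kcal/mol and the trifluoromethyl member one of 10.1 kcal/mol; the gap is 3.9 kcal/mol, and the lower barrier is the trifluoromethyl member's.

For the ethoxy member the barrier at ωB97M-V/def2-TZVP is 16.4 kcal/mol, for the trifluoromethyl member it is 11.7 kcal/mol; the gap is 4.7 kcal/mol, and the lower barrier is the trifluoromethyl member's.

Going from B3LYP-D3(BJ)/def2-SVP to ωB97M-V/def2-TZVP, the barrier of the ethoxy member moves by +2.4 kcal/mol, that of the trifluoromethyl member by +1.6 kcal/mol; with its sign, as the trifluoromethyl member's barrier less the ethoxy member's, the gap reads -3.9 kcal/mol and then -4.7 kcal/mol: a move of 0.8 kcal/mol.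

Over 311 counted pairs, made of 235 reactions of this class, barriers move by 1.9 kcal/mol in the median, gaps by 0.4 kcal/mol, each taken without its sign; in eight of ten pairs the gap moves by 0.8 kcal/mol at most; counted over the 175 pairs whose gap is called at B3LYP-D3(BJ)/def2-SVP: the same order at ωB97M-V/def2-TZVP in 146, the other order in none, too close to call in 29; this pair is one of those counted.

Where a further pair of the class comes in, what the gap is at B3LYP-D3(BJ)/def2-SVP serves as the estimate at ωB97M-V/def2-TZVP, and 0.8 kcal/mol is what eight of ten keep within; a barrier by itself moves by 1.9 kcal/mol in the median, at least twice as far as a gap (0.4 kcal/mol); how true either level is lies outside these numbers.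

Worked on this pair: a move of 0.8 kcal/mol, within the 0.8 kcal/mol that eight of ten keep; the pair's order holds: the trifluoromethyl member has the lower barrier at B3LYP-D3(BJ)/def2-SVP and at ωB97M-V/def2-TZVP.

How often such an estimate holds was counted on some computed cases of the class; for further cases it may hold less often.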